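Begin with the bonds that form and break in this ruthenium carbene holding an alkene as it turns into a ruthenacyclobutane: `[Ru:3]<-1(=[CH:5]c2ccc(F)cc2)(<-[P](C2CCCCC2)(C2CCCCC2)C2CCCCC2)([Cl:2])([Cl:1])<-[CH:6](Cn2c3c(n(c2=O)-c2nc(ccc2)C)nccc3)=[CH2:4]1>>[Ru:3]1([Cl:2])([Cl:1])([C@@H:5]([CH2:4][C@H:6]1Cn1c2c(nccc2)n(c1=O)-c1cccc(n1)C)c1ccc(F)cc1)<-[P](C1CCCCC1)(C1CCCCC1)C1CCCCC1`. In the drawing C5-C4 forms; the side-on hold of the alkene gives way to a bond from C6 to Ru3. What happens here is a cycloaddition of a bound alkene to a ruthenium-carbon double bond. What sits on the metal? At the start Ru3 carries tricyclohexylphosphine and two chloride ligands. Beside these you find the carbene carbon C5, which bears a para-fluorophenyl group, and the alkene C6-C4, whose C4 is the unsubstituted end and whose C6 carries a methylene arm ending in a fused heterocycle with a methylpyridyl group. The origin of structures and energies is the neural network potential OrbMol v2; OrbMol v2 approximates ωB97M-V/def2-TZVPD, and a small network taught at this level on like steps corrected energies and geometries alike. All three points were treated as singlets.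

The forecaster saw the structures, the type of step, the method and a remark on the start, and no number. The forecaster read the phosphine as a strong but bulky donor, and it judged the join of C5 to the unsubstituted end C4 the favourable orientation, with the new bond forming at the less hindered alkene terminus. It reasoned that the alkene was already held on an electron-rich metal, so no dissociation had to be paid for and the closure was a concerted, low-barrier reorganisation. It expected a barrier somewhat above that of an analogue with a carbene ligand in place of the phosphine, as a phosphine donates less well and supports the metallacycle-like saddle point less, and it gave the para-fluoro group only a slight electronic role. It judged that the new carbon-carbon sigma bond paid for the lost carbene and alkene bonding, while ring strain and the crowding of cyclohexyl groups and chlorides by substituents on both alpha carbons kept the result about thermoneutral, perhaps slightly uphill. From that balance the forecaster placed the saddle point roughly central, yet it reasoned that the new bond stayed long, these closures being early to middle in character.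

Turn now to the calculation. The zero is the starting minimum, in gas-phase electronic energy. The path crosses a saddle point 2.6 kcal/mol above the start. The barrier belongs to one initial conformer. The guess of 9.5 kcal/mol for the barrier ended up 6.9 kcal/mol too high. And the far side? The step ends 1.9 kcal/mol below its start, and the path carries a return barrier of 4.5 kcal/mol. The guess of 2.0 kcal/mol for end minus start came out 3.9 kcal/mol too high. In one direction, forward or back, the barrier lies near the method's error, and the electronic energies hold no zero-point energy.

How far along is the new bond? C5-C4 is 2.03 Å in the transition structure and 1.57 Å in the second minimum. The guess for C5-C4 in the transition state, 2.12 Å, lay 0.09 Å too long. What of the old alkene bond? At the saddle point C6-C4 comes to 1.43 Å; it is 1.36 Å in the first minimum and 1.60 Å in the second minimum. And the metal? Ru3-C6 is 2.09 Å at the saddle point and 1.93 Å in the second minimum; Ru3-C5 passes from 1.84 Å in the first minimum to 1.86 Å in the transition state and to 1.98 Å in the second minimum. The ring Ru3-C5-C4-C6 now stands complete, with the aryl group on C5, the heterocyclic arm on C6 and C4 as the methylene between them. At the transition state Ru3-C4 is 2.25 Å, in the second minimum 2.21 Å, and at the end C4 is within reach of Ru3, a contact that is not drawn. The angle C5-Ru3-C6 is 111° in the first minimum, 97° at the saddle and 88° in the second minimum, and the angle Cl1-Ru3-Cl2 passes from 171° through 173° in the transition structure to 180°. The remaining steps of the cycle were not calculated.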